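In the substrate, `Cc1ccc(-c2csc(N(C[C:2]#[CH:9])C(=O)c3ccccc3)n2)c(C)c1`, the alkyne carbon C9 carries a hydrogen atom and the alkyne carbon C2 carries a methylene group. That methylene group is bonded to an amide nitrogen, which also bears a benzoyl group and a five-membered ring with sulfur and nitrogen in it. In the cyclohexyl azide, `C1CCC([N:8]=[N+:6]=[N-:4])CC1`, the cyclohexyl ring sits on N8, N6 is the central nitrogen, and N4 is the terminal one. The product is `Cc1ccc(-c2csc(N(C[c:2]3[cH:9][n:8](C4CCCCC4)[n:6][n:4]3)C(=O)c3ccccc3)n2)c(C)c1`. Bonds form between C9 and N8 and between C2 and N4.

In kind, the step is a cycloaddition of an azide to a terminal alkyne that gives the 1,4-triazole.

The forecaster was shown the structures, the changing bonds, the method and what was asked, and no number. Both partners would have to bend away from linearity before gaining much bonding. The forecaster reasoned that this distortion cost would set the barrier in place of any polar activation. The forecaster judged that the alkyne lacked conjugation to an acceptor. It thought that the methylene group left the amide nitrogen only a mild inductive pull on the alkyne. A plain alkyl azide and this alkyne should give a barrier typical of unactivated partners. The forecaster expected C9-N8 to be the shorter forming bond at the transition state. The forecaster reasoned that C9 carried only hydrogen and that N8 carried the greater electron density in the azide's highest filled orbital. C2-N4 was expected to be slightly longer because C2 carried the methylene substituent and N4 would be reached later. A neural network potential named OrbMol v2 yielded the structures and energies. The potential approximates ωB97M-V with def2-TZVPD. Geometries and energies both include a correction from a small network taught on related steps at the potential's target DFT level.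

The optimised transition state has C9-N8 at 2.10 Å and C2-N4 at 2.16 Å at the saddle point. The forecast of 2.12 Å for C9-N8 ended up 0.02 Å too long. As for the bond to the terminal nitrogen, the forecast of 2.24 Å for C2-N4 lay 0.08 Å too long. The charges and the Wiberg bond orders were taken from GFN2-xTB. The forming bonds appear with C9-N8 with a bond order of 0.28 at the saddle and C2-N4 with a bond order of 0.27. Within the alkyne and azide units, the same structure has C9-C2 with a bond order of 2.58, N8-N6 with a bond order of 1.46 and N6-N4 with a bond order of 2.10. The new ring closes with C9-N8 at 1.35 Å at the end of the path and a C2-N4 distance of 1.35 Å in the path's last minimum.

Throughout, numbers mean gas-phase electronic energy, counted from the partners' complex. For the height of the step, the calculation gives a 23.7 kcal/mol barrier. The blind guess of 22.0 kcal/mol for the barrier lay 1.7 kcal/mol too low. The balance of the step is a -67.6 kcal/mol reaction energy from one end of the path to the other. The barrier counts from one conformer and arrangement of the partners, and a lower one is not ruled out.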